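Notes on this step, as drawn: `C[C:4](C(F)(F)F)=[CH2:6].FC(F)(F)[C:8](=[O:3])[O:10][OH:9]>>C[C@:4]1(C(F)(F)F)[CH2:6][O:9]1.FC(F)(F)[C:8]([OH:3])=[O:10]`.

The step drawn here, read from left to right, is an epoxidation of an alkene by a peracid (the Prilezhaev reaction).

Three bonds to make: C6-O9, C4-O9 and H9-O3. Two bonds to break: O9-H9 and O9-O10. Both new carbon-oxygen bonds go to the same atom, O9, the oxygen that carries H9 in the peracid.

The alkene `[CH2:6]=[C:4](C)C(F)(F)F` has its double bond between C4 and C6. C6 is a methylene end with two hydrogens. C4 has no hydrogen: it bears a methyl group and a trifluoromethyl group.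

The peracid `[O:3]=[C:8]([O:10][OH:9])C(F)(F)F` has a trifluoromethyl group on C8, and C8 also carries the carbonyl oxygen O3 and the peroxy oxygen O10. O10 is bonded to C8 and O9. O9 is bonded to O10 and H9. All four species in the reaction are neutral.

On the alkene side, C6-C4 drops to a single bond. On the peracid side, C8-O3 drops to a single bond and O10-C8 rises to a double bond. H9 ends up on O3, the old carbonyl oxygen, and O10 becomes the new one.

New in `C[C@:4]1(C(F)(F)F)[CH2:6][O:9]1` is a three-membered ring closed through C4, C6 and O9, and C4 now bears the methyl group, the trifluoromethyl group and the ring oxygen. The partner product is the carboxylic acid `[O:10]=[C:8]([OH:3])C(F)(F)F`, with a new hydroxyl group at O3.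

Geometries from B3LYP-D3(BJ)/def2-SVP; on them electronic energies in the gas phase, barriers from the separated molecules.

-4.4 kcal/mol: by so much this step's barrier moves from M06-2X/def2-TZVP, 26.2 kcal/mol, to ωB97M-V/def2-TZVP, 21.8 kcal/mol.

Eight of ten of the 149 steps of its class computed alike show a move between -4.4 kcal/mol and -3.1 kcal/mol, with a median of -3.9 kcal/mol: this step lies at the lower edge of that span.

In eight of ten or more of these steps the class's median, added to the barrier at M06-2X/def2-TZVP, gave the barrier at ωB97M-V/def2-TZVP to within 0.8 kcal/mol: on a next step of the class computed alike allow for that much.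

For this step too the sum came within the allowance: 22.3 kcal/mol, 0.5 kcal/mol from its barrier at ωB97M-V/def2-TZVP.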